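Isopropyl member: `CC(C)/[N:6]=[CH:5]/[O:7][C:4](C)=O>>CC(C)[N:6]([C:4](C)=O)[CH:5]=[O:7]`. Methyl member: `C/[N:6]=[CH:5]/[O:7][C:4](C)=O>>C[N:6]([CH:5]=[O:7])[C:4](C)=O`. The two reactions drawn here belong to one class: read from left to right, each is a Mumm rearrangement.

Same in both: the chain that runs from the acetyl group through O7 and C5 to N6. In each reactant the acetyl carbon C4 is bonded to O7, O7 is bonded to C5, a carbon carrying one hydrogen, and C5 is double-bonded to N6. In each reaction N6-C4 forms and O7-C4 breaks, while C5-O7 rises to a double bond and C5-N6 drops to a single bond. The one group that differs stands on N6: the isopropyl member has an isopropyl group there, the methyl member a methyl group. That places it directly on a reacting atom, the one that gains the bond to C4. Each product is an imide with three groups on N6: the acetyl group through C4, a formyl group made of C5 and O7, and the isopropyl or methyl group carried over from the reactant.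

At 1.0 kcal/mol or less a gap counts as too close to call; each structure is the one optimised in the gas phase, with the solvent model added by a single-point calculation; all barriers here are electronic energies from one level, B3LYP-D3(BJ)/def2-SVP; for either member a barrier is the height above the reactant at its lowest located minimum. For the isopropyl member the barrier in the gas phase is 23.5 kcal/mol, for the methyl member it is 19.7 kcal/mol, a gap of 3.8 kcal/mol with the methyl member as the lower. The barriers in a conductor-like polarizable continuum model of acetonitrile are 22.7 kcal/mol for the isopropyl member and 19.3 kcal/mol for the methyl member; the gap is 3.4 kcal/mol, and the lower barrier is the methyl member's. The barriers move by -0.8 kcal/mol for the isopropyl member and by -0.4 kcal/mol for the methyl member between the gas phase and the conductor-like model of acetonitrile: the gap (the methyl member's barrier less the isopropyl member's) goes from -3.8 kcal/mol to -3.4 kcal/mol and so moves by 0.4 kcal/mol. Among 136 counted pairs that 109 reactions of the class form, barriers move by 0.7 kcal/mol in the median, gaps by 0.5 kcal/mol, each taken without its sign; in eight of ten pairs the gap moves by 1.0 kcal/mol at most; where the gap is called in the gas phase, in 70 pairs, the order holds in the conductor-like model of acetonitrile in 51, turns in none and is too close to call in 19; this pair is among those counted. Where a further pair of the class comes in, the gap in the conductor-like model of acetonitrile is usually found within 1.0 kcal/mol of the gap in the gas phase; a single barrier moves further, though by less than twice as much: 0.7 kcal/mol in the median against 0.5 kcal/mol; these numbers are on the change of medium alone, not on how true the continuum model is. This pair's own move of the gap, 0.4 kcal/mol, lies within the 1.0 kcal/mol that covers eight cases of ten; the order of the two holds, with the methyl member the lower in the gas phase as in the conductor-like model of acetonitrile.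

How often such an estimate holds was counted on some computed cases of the class; for further cases it may hold less often.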